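Reading the drawing, `CC(C)=[C:9]1[O:1][C:3](=O)[C@H:7]1C(=O)C(F)(F)F>>CC(C)=[C:9]=[CH:7]C(=O)C(F)(F)F.O=[C:3]=[O:1]`, group by group: C7 carries one hydrogen and a trifluoroacetyl group, C9 carries an exocyclic double bond to a carbon with two methyl groups, C3 is a carbonyl carbon, and O1 bridges C3 and C9. As drawn, from left to right, this step is a loss of carbon dioxide from a 4-alkylidene beta-lactone to an allene. The left side is one molecule, a four-membered ring of three carbons and one oxygen, with the ketone carbonyl outside the ring. The right side is two molecules: the allene `CC(C)=[C:9]=[CH:7]C(=O)C(F)(F)F` and carbon dioxide, `O=[C:3]=[O:1]`. Neither product has a ring. On the product side C7-C3 is gone and O1-C9 is gone: two ring bonds break. No pair of atoms is newly bonded: C7-C9 rises to a double bond, and C3-O1 rises to a double bond. C9 ends as the central carbon of the allene and C7 as one of its terminal carbons. C3 ends as the carbon of carbon dioxide, with O1 as one oxygen and the old carbonyl oxygen as the other. The stereo mark on C7 in the reactant has no counterpart in the allene, where C7 is a doubly bonded carbon carrying a single hydrogen. The level is B3LYP-D3(BJ)/def2-SVP in the gas phase, for geometries and harmonic frequencies too; a reaction energy here is the product side's energy less the reactant side's, taken between the separate, relaxed molecules of the two sides; the class is one in which one molecule becomes two; free energies are for ideal gases at 298.15 K, each species at 1 atm. This step's reaction energy is -5.9 kcal/mol in electronic energy and -20.2 kcal/mol in free energy: a correction of -14.3 kcal/mol. One molecule ends as two, so vibration has turned into free motion: the entropy term alone comes to -12.6 kcal/mol; beside the entropy term stands -1.7 kcal/mol of zero-point energy and thermal enthalpy. Class aside, over 8,144 computed steps in which one molecule becomes two, none larger than 24 non-hydrogen atoms, the corrections centre on a median of -15.1 kcal/mol, with four in five between -17.1 kcal/mol and -13.3 kcal/mol; a step of an unknown class can go by this: take 15.1 kcal/mol off its electronic reaction energy, give or take 2.0 kcal/mol. That margin comes from the steps counted, most of which lose a small molecule, and does not hold for every class: many steps that split a molecule take off about 18 kcal/mol. In this class by itself 60 steps are counted: a median correction of -14.1 kcal/mol, with four in five from -14.3 kcal/mol to -13.6 kcal/mol; this step lies at the lower end of that range. The reaction energy in free energy of a further step of this class is estimated by its electronic reaction energy less 14.1 kcal/mol, the margin being 0.5 kcal/mol (how far that range reaches from its median); both margins are on the correction between the two kinds of energy, neither on the level's own error. Here the rule by the count of molecules yields -21.0 kcal/mol and the calculation -20.2 kcal/mol: a gap of 0.8 kcal/mol, inside that rule's margin of 2.0 kcal/mol. By the class's median, -5.9 kcal/mol less 14.1 kcal/mol, the estimate for this step is -20.0 kcal/mol: a gap of 0.2 kcal/mol to the computed -20.2 kcal/mol, inside the class's margin of 0.5 kcal/mol; here the class's rule comes nearer.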